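Take the step as it is drawn: `CC(=O)[N-:6]/[N+:5](C)=[N:1]/C.COC[CH:7]=[CH2:3]>>COC[C@H:7]1[N:6](C(C)=O)[N:5](C)[N:1](C)[CH2:3]1`. The step drawn here, read from left to right, is a 1,3-dipolar cycloaddition of an azimine to an alkene. What sits on the reacting atoms? On the left you have two molecules. The first, `C/[N:1]=[N+:5](\C)[N-:6]C(C)=O`, is built on a chain of three nitrogens. N6 at one end carries the formal negative charge and an acetyl group. N5 in the middle carries the formal positive charge and a methyl group. N1 at the other end carries a methyl group of its own and is double-bonded to N5. The second molecule, `[CH2:3]=[CH:7]COC`, is an alkene with a methylene end, C3; its other carbon, C7, carries one hydrogen and a methoxymethyl group. What stands on the right? You find one molecule, `COC[C@@H:7]1[CH2:3][N:1](C)[N:5](C)[N:6]1C(C)=O`, with a saturated five-membered ring of three nitrogens and two carbons and no formal charges. Which bonds are new? N1-C3 forms, and N6-C7 forms. What has gone from the left side? N1-N5 drops to a single bond, and C3-C7 drops to a single bond. And C7, bound to N6, C3, hydrogen and the methoxymethyl group, is drawn as a stereocentre.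

Reaction energies are differences between the separate, relaxed molecules of the two sides; both levels are run on one set of geometries, from B3LYP-D3(BJ)/def2-SVP; electronic energies in the gas phase are used throughout. The reaction energy of this step is -52.1 kcal/mol at B3LYP-D3(BJ)/def2-SVP, -42.4 kcal/mol at B3LYP-D3(BJ)/def2-TZVP: a shift of +9.7 kcal/mol. In this class, with 232 steps counted, the shift has a median of +10.0 kcal/mol, eight of ten from +8.5 kcal/mol to +11.5 kcal/mol; among those counted, this step lies inside that span. With a further step of this class in hand, its reaction energy at B3LYP-D3(BJ)/def2-SVP plus 10.0 kcal/mol stands for the one at B3LYP-D3(BJ)/def2-TZVP; the margin is 1.5 kcal/mol, that span's farthest reach from its median; that margin is on the change of level alone. For this step the rule yields -52.1 kcal/mol plus 10.0 kcal/mol, that is -42.1 kcal/mol, where B3LYP-D3(BJ)/def2-TZVP gives -42.4 kcal/mol; 0.3 kcal/mol apart, inside the margin. With the geometries unchanged, a better level, ωB97M-V/def2-TZVP, gives this step a reaction energy of -53.8 kcal/mol.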